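What did the forecaster have in hand? Only the drawn reactant `CN(N)[C:2](=[O:1])[O:5][CH:8](C)[CH3:6]`, the two products `C[CH:8]=[CH2:6]` and `CN(N)[C:2]([OH:1])=[O:5]`, and the list of bonds that change. It had no geometry of the saddle point, no bond order and no energy.

What do the drawings themselves say? O1-H6 forms, while C6-H6 breaks and C8-O5 breaks. O1 is the carbonyl oxygen of the reactant, O5 the oxygen that carries the isopropyl carbon C8, and C6 is a methyl carbon next to C8. C8-C6 rises to a double bond in propene, while in the other product C2-O1 drops to a single bond and C2-O5 rises to a double bond. The reacting atoms O1, C2, O5, C8, C6 and H6 form a ring of six atoms at the transition state.

How did the forecast arrive at a barrier? The forecaster reasoned that a hydrogen handed from carbon to oxygen would be weakly bound to both partners at the saddle point. It reasoned that the new double bond would be only partly formed while the carbon-oxygen bond was much extended, and that both should cost energy. The forecaster argued that two features should bring the barrier down. It thought that the methyl group on C8 would stabilise positive charge building up there. It thought that the nitrogen on C2 would push electron density toward O1, which should make that oxygen a better acceptor for the hydrogen.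

How did it picture the geometry? The forecaster expected a central transition state. It reasoned that O1 would have to pull H6 over a fairly long distance, and it guessed a hydrogen lying closer to O1 than to C6.

The RGD1 data set reports no path followed from this saddle point at a DFT level; it assigned the saddle point to this reaction with a trained classifier. The saddle point and the energies are the set's: electronic energies at B3LYP-D3/TZVP in the gas phase, each side as the set optimised it, each molecule on its own. Ours, at B3LYP-D3(BJ)/def2-SVP on the set's geometries, are the bond orders (Wiberg, IAO basis) and the IAO charges.

Where does the hydrogen sit? The optimised saddle point has O1-H6 at 1.36 Å at the transition state. On this length, the forecast of 1.25 Å for O1-H6 was 0.11 Å too short, which counts as a hit. The bond on the carbon side is found with C6-H6 at 1.28 Å. The forecast of 1.35 Å for C6-H6 was 0.07 Å too long, which counts as a hit. But the guess that the hydrogen would lie closer to O1 than to C6 does not hold: it lies closer to C6.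

What of the carbon-oxygen bond? The same structure shows C8-O5 at 2.11 Å, with a bond order of 0.30 for C8-O5.

How far has each bond come? In shares of the change, O1-H6 has made 39% of its change in bond order, and C6-H6 has made 47% of its change in bond order. For the third bond, C8-O5 has made 66% of its change in bond order. On average the three forming and breaking bonds stand at 51% of their change in bond order. As for the look of the saddle point, the blind forecast that the transition state would be central holds: the transition state is central.

How do the energies stand? The products lie at a reaction energy of 17.4 kcal/mol. The way back has a reverse barrier of 24.4 kcal/mol above the separate products. In the forward direction the calculation gives a barrier above the reactant that comes to 41.8 kcal/mol. Against that number, the blind forecast of 43.0 kcal/mol for the barrier was 1.2 kcal/mol too high, which counts as a hit.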